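`C[C@]1(C=O)C[C@:3]2(C)[N:1]=[CH:7][C@H:6]1[N:5]=[N:8]2>>C[C@]1(C=O)C[C:3](C)=[N:1][CH:7]=[CH:6]1.[N:5]#[N:8]`

`COC[C@@]1(C)C[C@:3]2(C)[N:1]=[CH:7][C@H:6]1[N:5]=[N:8]2>>COC[C@@]1(C)C[C:3](C)=[N:1][CH:7]=[CH:6]1.[N:5]#[N:8]`

The two reactions drawn here belong to one class: read from left to right, each is a retro-Diels-Alder loss of dinitrogen from the bridged adduct of an azine and an alkene or allene.

The formyl member and the methoxymethyl member are built on one bicyclic skeleton. Its bridgeheads are C3, which bears a methyl group, and C6, which bears a hydrogen. Three bridges of two atoms join them: N1 and C7, linked by a double bond; N5 and N8, also linked by a double bond; and a carbon bridge made of a methylene group and a quaternary carbon. The methylene group is bonded to C3, the quaternary carbon to C6.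

In both reactions C3-N8 and N5-C6 break, and N8-N5 becomes the triple bond of dinitrogen. In the remaining frame, C3-N1 rises to a double bond, C7-N1 drops to a single bond, and C6-C7 rises to a double bond.

The changed group sits on the quaternary carbon, beside a methyl group: a formyl group in the formyl member, a methoxymethyl group in the methoxymethyl member. That carbon neither gains nor loses a bond, and it is bonded directly to C6, an atom that loses one.

Each reaction gives dinitrogen and a six-membered ring of five carbons and one nitrogen, which keeps the quaternary carbon with both its substituents.

The kind of energy and the level stay the same throughout: electronic energy, at B3LYP-D3(BJ)/def2-SVP; a gap is called only where it is larger than 1.0 kcal/mol; no structure is optimised anew in the solvent model: the geometries are the gas-phase ones; for either member a barrier is the height above the reactant at its lowest located minimum.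

In the gas phase one finds a barrier of 6.9 kcal/mol for the formyl member and of 8.2 kcal/mol for the methoxymethyl member: the two lie 1.3 kcal/mol apart, and the formyl member has the lower barrier.

The barriers in a conductor-like polarizable continuum model of acetonitrile are 8.7 kcal/mol for the formyl member and 10.0 kcal/mol for the methoxymethyl member: the two lie 1.3 kcal/mol apart, and the formyl member has the lower barrier.

Set against the gas phase, the conductor-like model of acetonitrile moves the formyl member's barrier by +1.8 kcal/mol and the methoxymethyl member's by +1.8 kcal/mol; the gap, the methoxymethyl member's barrier less the formyl member's, stays at +1.3 kcal/mol: unchanged to the tenth.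

Over 416 counted pairs, made of 385 reactions of this class, by size, the median move is 1.7 kcal/mol for a barrier and 0.1 kcal/mol for a gap, and eight gaps of ten move by 0.3 kcal/mol or less; of the 71 pairs with a called gap in the gas phase the order is the same in the conductor-like model of acetonitrile for 44, the other way round for none and too close to call for 27; this pair is one of those counted.

Where a further pair of the class comes in, the gap in the conductor-like model of acetonitrile is usually found within 0.3 kcal/mol of the gap in the gas phase; the barriers themselves move at least twice as far: 1.7 kcal/mol in the median against 0.1 kcal/mol; the 0.3 kcal/mol comes from the spread of the gaps' moves and says nothing of the error of the continuum model.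

This pair's own move of the gap, 0.0 kcal/mol, lies within the 0.3 kcal/mol that covers eight cases of ten; and the order stands: the lower barrier is the formyl member's in the gas phase and in the conductor-like model of acetonitrile.

How often such an estimate holds was counted on some computed cases of the class; for further cases it may hold less often.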